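In `COC[CH2:1][OH:3].CC(C)[CH:6]=[O:5]>>COC[CH:1]=[O:3].CC(C)[CH2:6][OH:5]`, what has to happen for H1-C6 and H3-O5 to be made and for H1-C1 and O3-H3 to be broken, and how high is the barrier of this step? The step drawn here, read from left to right, is an uncatalysed transfer of two hydrogens from an alcohol to a carbonyl group.

The alcohol is `COC[CH2:1][OH:3]`, a chain of two carbons with a methoxy group at one end and a hydroxyl group at the other. C1 is the carbon of the hydroxyl end: it bears O3, H1, another hydrogen and the methoxymethyl group. O3 is singly bonded to C1 and bears H3. The carbonyl partner is the aldehyde `CC(C)[CH:6]=[O:5]`. Its carbon C6 is doubly bonded to O5 and bears one hydrogen and an isopropyl group, attached through the branching carbon. O5 bears no hydrogen. Neither molecule holds a ring or a formal charge.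

Four bonds to hydrogen are involved, two on each molecule's reacting pair of atoms. H1 passes from carbon to carbon: H1-C1 breaks and H1-C6 forms. H3 passes from oxygen to oxygen: O3-H3 breaks and H3-O5 forms. Between the same atoms, C1-O3 rises to a double bond and C6-O5 drops to a single bond. The methoxy group and the isopropyl group stand outside these changes, and every carbon-carbon bond stays as drawn.

The new carbonyl group lies in the aldehyde `COC[CH:1]=[O:3]`, where C1 now bears a single hydrogen. The new alcohol is `CC(C)[CH2:6][OH:5]`, where C6 now bears the former H1 and O5 bears the former H3.

Both barriers are electronic energies in the gas phase, counted from the separated molecules, on geometries from B3LYP-D3(BJ)/def2-SVP. The barrier of this step: 20.5 kcal/mol at B3LYP-D3(BJ)/def2-SVP; 29.1 kcal/mol at ωB97M-V/def2-TZVP; the move, +8.6 kcal/mol. Its class, 51 steps computed alike, has a median of +9.0 kcal/mol for that change, with eight of ten from +8.6 kcal/mol to +10.0 kcal/mol: this step lies at the lower edge of that span. What to allow for on a next step of this class computed alike: 1.0 kcal/mol around the barrier at B3LYP-D3(BJ)/def2-SVP with the class's median added, as in eight of ten or more of these steps. For this step too the sum came within the allowance: 29.5 kcal/mol, 0.4 kcal/mol from its barrier at ωB97M-V/def2-TZVP; with nothing added the two barriers lie 8.6 kcal/mol apart; this step is itself among the 51 steps counted.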